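Which bonds have to be made and broken in `O=C[C:8]#[N+:2][S-:4].CC[C:9](C=O)=[CH2:7]>>CC[C@:9]1(C=O)[C:8](C=O)=[N:2][S:4][CH2:7]1`, and what barrier does the step have?

As drawn, from left to right, this step is a 1,3-dipolar cycloaddition of a nitrile sulfide to an alkene.

Two bonds have to be made: C8-C9 and S4-C7. No bond breaks as drawn, yet two bonds lose order. The triple bond C8-N2 of the nitrile sulfide is drawn as a double bond in the product, and C9-C7 drops to a single bond.

Now take the two molecules in turn. The nitrile sulfide is `O=C[C:8]#[N+:2][S-:4]`, an open chain of three heavy atoms, C8, N2 and S4, with a formyl group on C8. N2 carries the formal positive charge and S4 the formal negative charge. S4 is the terminal atom of the chain and has no other substituent. The two ends of this chain, C8 and S4, are the atoms that receive the new bonds, while N2 in the middle gains no new partner.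

The alkene is `[CH2:7]=[C:9](C=O)CC`. Its two substituents, a formyl group and an ethyl group, both stand on C9, and C7 is a bare methylene end with two hydrogens. The two alkene carbons are therefore different, and the drawn product pairs them in one way: C8 with the substituted carbon C9, and S4 with the methylene end C7.

The product `CC[C@@:9]1(C=O)[CH2:7][S:4][N:2]=[C:8]1C=O` has a new five-membered ring containing C9, C8, N2, S4 and C7, and it has no formal charges. C9 is now a stereocentre bearing the ethyl group, its formyl group, C8 and C7.

Counted from the complex of the two partners: electronic energies, gas phase, geometries from B3LYP-D3(BJ)/def2-SVP throughout.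

Counted from the separated molecules this step's barrier at M06-2X/def2-TZVP is 6.6 kcal/mol: the two first bind to a complex 6.6 kcal/mol below them, and it is from that complex that the climb to the saddle point starts; so the barriers here count from it.

13.2 kcal/mol at M06-2X/def2-TZVP, 11.9 kcal/mol at ωB97M-V/def2-TZVP: this step's barrier moves by -1.3 kcal/mol between the two.

Over 667 steps of the class, computed alike, that change has a median of -0.9 kcal/mol; its middle eight tenths run from -1.5 kcal/mol to -0.3 kcal/mol: this step lies inside that span.

For a next step of this class computed alike: add the class's median to the barrier at M06-2X/def2-TZVP and allow for 0.6 kcal/mol: in eight of ten or more of these steps the sum lay that near the barrier at ωB97M-V/def2-TZVP.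

For this step the sum is 12.3 kcal/mol and the barrier at ωB97M-V/def2-TZVP 11.9 kcal/mol: 0.4 kcal/mol apart, within the allowance; taken as it is, the barrier at M06-2X/def2-TZVP misses that at ωB97M-V/def2-TZVP by 1.3 kcal/mol; this step is one of the 667 steps counted.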